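Start with what is drawn. In `C[CH3:3].N[NH:4][CH:2]=O>>C[CH2:3][CH:2]=O.N[NH2:4]` the first reactant is `C[CH3:3]` and the second is `N[NH:4][CH:2]=O`. C3 is a saturated carbon that bears H3, and the varied group sits directly on C3. C2 is the formyl carbon, bonded to N4, and N4 bears an amino group. Four bonds change. C3-C2 forms and H3-N4 forms. C3-H3 breaks and N4-C2 breaks. The four reacting atoms make a ring of four at the saddle point. The products are `CCC=O` and `NN`.

The second reaction is `O[CH3:3].N[NH:4][CH:2]=O>>O=[CH:2][CH2:3]O.N[NH2:4]`. Its first reactant is `[CH3:3]O`. Its carbonyl product is `O=[CH:2][CH2:3]O`. One thing is changed: the methyl group on C3 is replaced by a hydroxy group. The varied group stands on an atom that gives up one bond and takes on another.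

From the structures alone, the forecaster reasoned that the barrier would depend on how readily the bond from C3 to its hydrogen loosens and on how well C3 is supported in the ring. It argued that an oxygen lone pair next to C3 should weaken that bond and should support whatever character develops on C3. The forecaster thought that a methyl group would give much weaker donation. It also pictured the hydroxy hydrogen reaching toward the carbonyl oxygen or the nitrogen, which it thought would add some stabilisation. The forecaster concluded that the hydroxy member would have the lower barrier, and it expected the gap to be limited since the ring core should be the same in both.

On the energies: what follows is electronic energy at B3LYP-D3/TZVP in the gas phase wherever nothing else is named, with each barrier counted from the separate reactants, each as the data set optimised it on its own. The energies are the RGD1 data set's own, at B3LYP-D3/TZVP; the set assigned each saddle point to its reaction with a trained classifier and reports no path followed from any of them at a DFT level; bond orders and charges are ours, at B3LYP-D3(BJ)/def2-SVP on the data set's geometries. On which member it is: the blind forecast that the hydroxy member would have the lower barrier holds: the barrier in electronic energy at B3LYP-D3/TZVP in the gas phase (above the separate reactants, each as the data set optimised it on its own) for the methyl member, 78.5 kcal/mol, is higher than that for the hydroxy member, 72.5 kcal/mol. The calculation finds that the barrier in electronic energy at B3LYP-D3/TZVP in the gas phase (above the separate reactants, each as the data set optimised it on its own) of the hydroxy member lies 6.0 kcal/mol below that of the methyl member. On the size of that gap: the blind forecast of 3.0 kcal/mol for the gap by which the hydroxy member would lie below the other, both barriers taken in electronic energy at B3LYP-D3/TZVP in the gas phase (above the separate reactants, each as the data set optimised it on its own), came out 3.0 kcal/mol too small.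

Now the two saddle points, side by side. For what comes next, bond orders are Wiberg bond orders in the IAO basis and charges are IAO charges, at B3LYP-D3(BJ)/def2-SVP on the data set's geometries. The group stands on C3. The bond to ask about is C3-H3. In the calculation, at the transition state of the methyl member, C3-H3 is further along than C3-C2, and at the transition state of the hydroxy member, C3-C2 is less advanced than C3-H3. Set against the other breaking bond, at the transition state of the methyl member, C3-H3 is further along than N4-C2, and at the transition state of the hydroxy member, C3-H3 is further along than N4-C2. For the methyl member there are two further facts: at the transition state of the methyl member, N4-C2 and C3-C2 are about equally far along, and at the transition state of the methyl member, N4-C2 is less advanced than H3-N4. As to where the saddle point lies, the transition state is central in both members.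

What about lengths and charges around the ring? The calculation finds that the two members are about the same in the C3-C2 distance, the H3-N4 distance, the C3-H3 distance, the N4-C2 distance, the charge on H3, the charge on N4 and the charge on C2, all at the transition state. The atom left out of that list is C3 itself, where the charge on C3 at the transition state of the hydroxy member, -0.28 e, is more positive than that at the transition state of the methyl member, -0.50 e. Finally the product side, where the reaction energy in electronic energy at B3LYP-D3/TZVP in the gas phase (between the molecules of the two sides, each as the data set optimised it on its own) for the methyl member, 18.8 kcal/mol, is higher than that for the hydroxy member, 15.9 kcal/mol.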